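`CN(C)C(=O)[C@@H:9]1[CH2:6][CH2:3][C:5]1=O`

The ring of the reactant holds four atoms: C9, C6, C3 and C5. The carbonyl carbon C5 carries the ketone oxygen of the ring, and its neighbour C9 carries the dimethylamide group and one hydrogen. The two remaining ring atoms are methylene carbons: C6 is joined to C9, and C3 is joined to C5. The step as drawn is `CN(C)C(=O)[C@@H:9]1[CH2:6][CH2:3][C:5]1=O>>CN(C)C(=O)[CH:9]=[CH2:6].O=[C:5]=[CH2:3]`. The step drawn here, read from left to right, is a [2+2] cycloreversion of a cyclobutanone to a ketene and an alkene. The ring bonds C3-C6 and C9-C5 break, and they lie opposite each other in the ring. C3-C5 rises to a double bond, which leaves C5 and C3 in the ketene `[CH2:3]=[C:5]=O` with the oxygen still on C5. C6-C9 rises to a double bond, which leaves the dimethylamide group on the alkene carbon C9 of `C=CC(=O)N(C)C`. One molecule goes in and two come out, and nothing is added along the way.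

From the structures one would expect the cost of breaking two carbon-carbon single bonds to outweigh what the opening of the ring gives back. The products would then lie above the reactant in energy. The forecaster reasoned that this would make the transition state late and place it on the product side of the path. It expected both ring bonds to be stretched there already. The forecaster argued that the two ring bonds would differ. Stretching C9-C5 should place incipient radical or partial charge character on C9 and on C5. The forecaster reasoned that the amide carbonyl could delocalize that character at C9, and it expected the ketone oxygen to help at C5. The forecaster mistakenly thought that C3-C6 would get no such help between its two methylene carbons, though C3 lies next to the ketone carbonyl, which can delocalize radical or anionic character there. On the forecaster's premise, C9-C5 should stretch first and most, and C3-C6 should let go afterwards. The forecaster pictured the ketene and alkene fragments taking shape during that motion. The forecaster expected a distinct second phase behind the transition state for the rest of the C3-C6 break, and it reasoned that the path would thus run in two stages. The forecaster reasoned that conjugation with the amide group would lower the cost somewhat, and it guessed a value for the barrier with that in mind.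

Following the path takes two conventions. Unless something else is named, an energy here is an electronic energy at B3LYP-D3(BJ)/def2-SVP in the gas phase, and a barrier is counted from the minimum at the reactant end of the path. Charges are IAO charges and bond orders are Wiberg bond orders in the IAO basis.

Where does the transition state lie on the path? The transition state lies at 56% of the stretch of the path in which the bonds change. At the saddle point the amide carbonyl group is s-cis to the forming C6-C9 double bond, and the things to look at there are the lengths and bond orders of the two ring bonds and the energy of the molecule. 56% into the stretch of the path in which the bonds change, the electronic energy at B3LYP-D3(BJ)/def2-SVP in the gas phase stands at 50.3 kcal/mol above the minimum at the reactant end of the path; C3-C6 is 2.44 Å long (bond order 0.33), C9-C5 is 1.83 Å long (0.52). The guess that C9-C5 would stretch most does not hold at the saddle point, where C3-C6 is the longer bond. The blind forecast that the transition state would be late does not hold: judged by how far the bond changes have come, the transition state is central.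

Do the two ring bonds change together or one after the other? At the transition state, C9-C5 is less advanced than C3-C6. C3-C6 is half changed at 46% of the stretch of the path in which the bonds change, and C9-C5 is half changed at 60% of that stretch. As to the sequence of the two bonds, the blind forecast that C9-C5 would change before C3-C6 along the path has the numbers leaning against it: they put C3-C6 ahead, though not by enough on every measure for a firm call.

How high is the saddle point? The climb comes out as a 50.3 kcal/mol barrier in electronic energy above the minimum at the reactant end of the path at B3LYP-D3(BJ)/def2-SVP in the gas phase. Beside it stands a 54.1 kcal/mol barrier in electronic energy above the minimum at the reactant end of the path at ωB97M-V/def2-TZVP//B3LYP-D3(BJ)/def2-SVP in the gas phase. For the height of the climb, the blind forecast of 50.0 kcal/mol for the barrier in electronic energy above the minimum at the reactant end of the path at B3LYP-D3(BJ)/def2-SVP in the gas phase was 0.3 kcal/mol too low, which counts as a hit.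

Is a second stage to be found on the far side of the saddle point? The blind forecast that the path would run in two stages does not hold: the path has a single stage.

The next place to look is close to the end of the stretch in which the ring bonds change, at the same two lengths and bond orders. 96% into the stretch of the path in which the bonds change, the electronic energy at B3LYP-D3(BJ)/def2-SVP in the gas phase stands at 35.3 kcal/mol above the minimum at the reactant end of the path; C3-C6 is 2.76 Å long (bond order 0.03), C9-C5 is 2.39 Å long (0.08). At 96% of that stretch the path is not yet at its end: the energy there lies 12.6 kcal/mol above the minimum at the product end of the path. The step as a whole carries a reaction energy of 22.7 kcal/mol in electronic energy between the minima at the two ends of the path at B3LYP-D3(BJ)/def2-SVP in the gas phase.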